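Notes to self, hydrogen shift in the methyl oxazoline: what does it take to move a hydrogen from a ring carbon across the ring onto the ring nitrogen?

Start with the drawing: `C[C@@H]1[N:1]=[CH:9]O[CH2:7]1>>C[C@@H]1[NH:1][CH:9]=[O+][CH-:7]1`. The reactant `C[C@H]1[CH2:7]O[CH:9]=[N:1]1` is a five-membered ring. N1 is doubly bonded to C9, C9 is bonded to the ring oxygen, the oxygen to C7, and C7 to the stereocentre that carries the methyl group and closes the ring back to N1. C7 is a methylene carbon, and H7 is one of its hydrogens. In the product `C[C@H]1[CH-:7][O+]=[CH:9][NH:1]1` the former H7 sits on N1, C7 is drawn with a negative formal charge and the oxygen with a positive one. Two bonds change as drawn: C7-H7 breaks and N1-H7 forms. The drawing also moves the double bond: C9-N1 drops to a single bond, and C9 is now doubly bonded to oxygen. N1 and C7 are joined most directly through the stereocentre, so the reacting atoms close a ring of four.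

Where is H7 at the saddle point? The geometry, at B3LYP-D3(BJ)/def2-SVP in the gas phase, shows N1-H7 at 1.29 Å and C7-H7 at 1.67 Å at the transition state. For reference, the starting value is a C7-H7 distance of 1.10 Å at the reactant end of the path, and the end value is an N1-H7 distance of 1.01 Å at the product end of the path.

How much bonding is left on each side of H7? By bond order, the Wiberg bond order (IAO basis) of C7-H7 at the transition state, 0.38, is smaller than that of N1-H7, 0.52. In terms of progress, N1-H7 has come 58% of the way from its reactant to its product Wiberg bond order at the transition state, and C7-H7 has come 60% of the way from its reactant to its product Wiberg bond order. What about the imine bond? The calculation gives C9-N1 with a Wiberg bond order (IAO basis) of 1.38.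

Does C7 already pick up negative charge? The analysis starts from C7 carrying an IAO charge of -0.07 e at the reactant end of the path and gives C7 carrying an IAO charge of -0.16 e at the transition state.

Where does that place the saddle point, and is there any stop on the way? At this level the transition state is central, and the path runs in one stage.

Now the cost. This level gives a barrier of 80.9 kcal/mol in electronic energy above the minimum at the reactant end of the path, and the step ends at a reaction energy of 58.5 kcal/mol in electronic energy.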